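Which bonds have to break, and which are new, in `C[Si](C)(C)[C:1]1=[CH:5][CH2:7][N:4]=[N:9][CH2:8]1>>C[Si](C)(C)[C:1]([CH:5]=[CH2:7])=[CH2:8].[N:4]#[N:9]`?

The step drawn here, read from left to right, is a retro-Diels-Alder loss of dinitrogen from a 3,6-dihydropyridazine to a diene.

Two bonds break: C7-N4 and C8-N9. Each new bond on the product side lies between atoms already joined in the reactant. C7-C5 rises to a double bond, C1-C8 rises to a double bond, and N9-N4, double in the reactant, rises to a triple bond. C5-C1, double in the reactant, drops to a single bond.

What is the molecule on the left? The reactant `C[Si](C)(C)[C:1]1=[CH:5][CH2:7][N:4]=[N:9][CH2:8]1` is a six-membered ring of four carbons and two nitrogens. Read round the ring, the atoms are C1, C5, C7, N4, N9 and C8, and the two nitrogens are neighbours.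

What stands on the right? Two separate molecules: the diene `[CH2:7]=[CH:5][C:1](=[CH2:8])[Si](C)(C)C`, an open chain with its carbons in the order C8, C1, C5, C7, and dinitrogen, `[N:4]#[N:9]`, made of N4 and N9.

What do the reacting atoms carry? C1 bears the trimethylsilyl group and no hydrogen, and it is an inner carbon of the diene. C5 bears one hydrogen. C7 and C8 bear two hydrogens each, and each is a methylene end of the diene. N4 and N9 bear no hydrogen and no other group.

Reaction energies are differences between the separate, relaxed molecules of the two sides; one set of geometries, optimised at B3LYP-D3(BJ)/def2-SVP, serves both levels; all energies are electronic energies in the gas phase.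

From B3LYP-D3(BJ)/def2-SVP to B3LYP-D3(BJ)/def2-TZVP this step's reaction energy goes from -28.9 kcal/mol to -34.6 kcal/mol: a shift of -5.7 kcal/mol.

In this class, with 345 steps counted, the median shift is -6.1 kcal/mol, with eight of ten between -6.6 kcal/mol and -5.5 kcal/mol; this step is among those counted and lies inside that span.

For a further step in this class, the class's rule gives that step's reaction energy at B3LYP-D3(BJ)/def2-TZVP as the one at B3LYP-D3(BJ)/def2-SVP less 6.1 kcal/mol, usually to within 0.6 kcal/mol, as far as that span reaches from the median; the margin tells how well the one level can stand in for the other in this class, not how accurate either is.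

Worked on this step, -28.9 kcal/mol less 6.1 kcal/mol makes -35.0 kcal/mol; the value computed at B3LYP-D3(BJ)/def2-TZVP is -34.6 kcal/mol; the two values lie 0.4 kcal/mol apart, inside the margin.

How often such an estimate holds was counted on some computed cases of the class; for further cases it may hold less often.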